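Student: What has to happen for the left side to turn into the right side in `FC(F)(F)[C:1]#[N+:6][CH-:10]/[CH:2]=[CH:5]\[CH3:4]>>FC(F)(F)/[CH:1]=[N:6]/[CH:10]=[CH:2]\[CH:5]=[CH2:4]`?

Tutor: Two bonds are at the heart of it: H4-C1 forms and H4-C4 breaks. Let us read the left side atom by atom, so that you can see what that asks of the molecule. The chain runs C4, C5, C2, C10, N6, C1. C4 is a methyl carbon carrying H4 and two other hydrogens, C5 and C2 share the double bond, C10 carries the formal negative charge, N6 carries the formal positive charge, and C1 bears the trifluoromethyl group. Neither side has a ring, so H4 has to travel along an open chain from C4 to C1, six atoms counted with both ends.

On the right side the former H4 is bonded to C1, the formal charges are gone, and C4 has become a methylene end with two hydrogens. The double bonds have moved as well: C4-C5 rises to a double bond, C2-C10 rises to a double bond, C5-C2 drops to a single bond, and C1-N6 drops from a triple to a double bond. The trifluoromethyl group stays on C1 on both sides, and N6 stays joined to C1 and C10.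

The step drawn here, read from left to right, is a [1,6] shift of hydrogen from a methyl group, cis to the dipole on the far carbon of the vinyl group, to the nitrile carbon of a C-vinyl nitrile ylide, giving a 2-azatriene.

Two conventions go with every number from here on. Unless the sentence names something else, read every energy as electronic energy at B3LYP-D3(BJ)/def2-SVP in the gas phase and every barrier as measured from the minimum at the reactant end of the path. By bond order is meant the Wiberg bond order in the IAO basis, by charge the IAO charge.

Now follow H4 along the path, with one eye on C4 and one on C1. The point at 28% of the stretch of the path in which the bonds change has an electronic energy at B3LYP-D3(BJ)/def2-SVP in the gas phase of 7.6 kcal/mol above the minimum at the reactant end of the path, with 1.86 Å for H4-C1 (bond order 0.09), 1.12 Å for H4-C4 (0.85).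

Where on the path does the transition state lie? The transition state lies at 60% of the stretch of the path in which the bonds change. The two forming and breaking bonds have made 43% of their change in bond order at the transition state, on average: by that measure (under 40% early, over 60% late) it is central; where it lies on the way, in per cent of the stretch, is another measure.

How high is that transition state? The climb to it comes out as a 12.1 kcal/mol barrier in electronic energy above the minimum at the reactant end of the path at B3LYP-D3(BJ)/def2-SVP in the gas phase. Beside it stands a 15.0 kcal/mol barrier in electronic energy above the minimum at the reactant end of the path at ωB97M-V/def2-TZVP//B3LYP-D3(BJ)/def2-SVP in the gas phase. The path has a single stage.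

Stay with H4, C1 and C4 once more. The point at 74% of the stretch of the path in which the bonds change has an electronic energy at B3LYP-D3(BJ)/def2-SVP in the gas phase of 6.6 kcal/mol above the minimum at the reactant end of the path, with 1.18 Å for H4-C1 (bond order 0.71), 1.58 Å for H4-C4 (0.21).

The point at 74% of that stretch is not the path's end: its energy stands 24.1 kcal/mol above the minimum at the product end of the path. The calculation gives a reaction energy that comes to -17.5 kcal/mol in electronic energy between the minima at the two ends of the path at B3LYP-D3(BJ)/def2-SVP in the gas phase.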